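Which bonds have to be made and broken, and between which atoms, can be read from the reaction as drawn: `C[C:1](C)=[S+:9][O-:6].CC(C)(C)C[C:8]#[CH:5]>>CC(C)(C)C[C:8]1=[CH:5][C:1](C)(C)[S:9][O:6]1`. The step drawn here, read from left to right, is a 1,3-dipolar cycloaddition of a sulfine (a thiocarbonyl oxide) to an alkyne.

Two bonds have to be made: C1-C5 and O6-C8. The product holds every atom of both reactants, and no atom leaves. The sulfine `C[C:1](C)=[S+:9][O-:6]` is built on a chain of three atoms: C1, S9 and O6. C1 bears two methyl groups and is doubly bonded to S9. S9 carries a formal positive charge, and O6, the terminal atom of the chain, carries a formal negative charge. The alkyne `[CH:5]#[C:8]CC(C)(C)C` is terminal: C5 bears a hydrogen atom, and C8 bears a methylene group, which in turn carries a tert-butyl group. The two ends of the chain, C1 and O6, take up the new bonds, and the two alkyne carbons, C5 and C8, receive them. The pairing as drawn joins C1 to the hydrogen-bearing C5 and O6 to the substituted C8. C1-S9 drops to a single bond. C5-C8, a triple bond in the alkyne, is a double bond in the product. S9 and O6 are joined by a single line on both sides of the arrow as drawn.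

The product `CC(C)(C)C[C:8]1=[CH:5][C:1](C)(C)[S:9][O:6]1` contains a new five-membered ring, made up of O6, S9, C1, C5 and C8, and it carries no formal charges. C1 is now a saturated carbon bearing its two methyl groups between S9 and C5, and the ring double bond joins C5, with its hydrogen atom, to C8, with its methylene group and O6.

Electronic energies in the gas phase, barriers from the separated molecules; both levels on geometries from B3LYP-D3(BJ)/def2-SVP. This step's barrier is 21.7 kcal/mol at B3LYP/def2-SVP and 13.7 kcal/mol at B3LYP-D3(BJ)/def2-SVP: it moves by -8.0 kcal/mol. For that change the class's median is -8.9 kcal/mol over 511 steps computed alike; eight of ten lie between -10.6 kcal/mol and -6.8 kcal/mol; this step lies inside that span. For a next step of this class computed alike: add the class's median to the barrier at B3LYP/def2-SVP and allow for 2.1 kcal/mol: so near the sum came to the barrier at B3LYP-D3(BJ)/def2-SVP in eight of ten or more of these steps. Tried on this step: 12.8 kcal/mol expected, 13.7 kcal/mol found at B3LYP-D3(BJ)/def2-SVP: off by 0.9 kcal/mol, inside the allowance. A basis as small as def2-SVP describes oxidised sulfur poorly. With the geometries unchanged, a better level, ωB97M-V/def2-TZVP, gives this step a barrier of 23.2 kcal/mol.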